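Bonds to make and break, from the reaction as drawn: `CC[C@@H:4](C)[CH2:3][O:8][CH:1]=[O:2]>>CC[C:4](C)=[CH2:3].[O:8]=[CH:1][OH:2]`. H4-O2 forms, and H4-C4 and C3-O8 break. That is one new bond and two lost ones, and the rest is a change of bond type. C4-C3 rises to a double bond. O8-C1 rises to a double bond. C1-O2 drops to a single bond.

Now the starting material. It is a formate ester of a branched alcohol. O8 is the ester oxygen, tied to C3 on the alcohol side and to C1 on the acid side. C1 carries its own hydrogen and the carbonyl oxygen O2. C3 is a methylene carbon, and next to it stands C4, which bears H4, a methyl group and an ethyl group. C4 is the stereocentre of the ester.

Follow the hydrogen. H4 leaves C4 and ends up on O2, the carbonyl oxygen of the same molecule. The ester supplies both the hydrogen and the atom that takes it. The alcohol part comes away as an alkene, with C4-C3 as its double bond, a methylene end at C3, and a methyl and an ethyl group on C4. C4 has three neighbours in the alkene, so the stereocentre at C4 is gone. The acid part comes away as formic acid. O8 is now the carbonyl oxygen, and O2 is the hydroxyl oxygen carrying the former H4, so the two oxygens swap jobs while C1 keeps both of them.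

At the saddle point the reacting atoms form a ring of six atoms: H4, C4, C3, O8, C1 and O2, taken around the ring. One neutral molecule goes in and two neutral molecules come out.

No structure was relaxed in a solvent: each number there rests on single points at the gas-phase geometries and is set against the gas phase; energies are electronic, at B3LYP-D3(BJ)/def2-SVP, the barrier counted from the minimum at the reactant end of the path; 0.5 kcal/mol or less counts as about the same. For this saddle point the calculation gives a barrier of 49.8 kcal/mol in the gas phase. Acetonitrile lowers the barrier by 0.7 kcal/mol in the conductor-like model and lowers it by 0.3 kcal/mol in SMD: the second counts as about the same as in the gas phase. Toluene lowers the barrier by 0.4 kcal/mol in the conductor-like model and raises it by 0.1 kcal/mol in SMD: both count as about the same as in the gas phase. In the conductor-like model the barrier comes out about the same in acetonitrile and in toluene: 0.3 kcal/mol apart. Charges are IAO charges. The named atoms as drawn are H4, C4, C3, O8, C1 and O2, and at them H4-O2 forms, H4-C4 and C3-O8 break, C4-C3 and O8-C1 rise to double bonds, and C1-O2 drops to a single bond. The named atoms bear 0.38 e more charge, whatever its sign, at the transition state than at the reactant end of the path. Of every 100 of the 2,962 steps computed alike whose named atoms bear over 0.10 e more charge, signs aside, at the transition state, acetonitrile in the conductor-like model lowers the barrier in 71, leaves it about the same in 20 and raises it in 9: this step is one of the 71 with the lower barrier; in SMD acetonitrile leaves this step's barrier about the same.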